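`NC(=O)[CH:8]=[CH2:2].Fc1ccc([C:10](=[O:5])[O:4][OH:7])cc1>>NC(=O)[C@H:8]1[CH2:2][O:7]1.Fc1ccc([C:10]([OH:5])=[O:4])cc1`

`FC(F)(F)[CH:8]=[CH2:2].Fc1ccc([C:10](=[O:5])[O:4][OH:7])cc1>>FC(F)(F)[C@H:8]1[CH2:2][O:7]1.Fc1ccc([C:10]([OH:5])=[O:4])cc1`

The pair shown is made of two reactions of a single class: from left to right as drawn, an epoxidation of an alkene by a peracid (the Prilezhaev reaction) each time.

The single change between the two structures is the group on C8: a carbamoyl group in the carbamoyl member, a trifluoromethyl group in the trifluoromethyl member. On the left-hand side of each reaction stand two molecules, an alkene and a peracid. The alkene has the double bond C2-C8, with C2 as its methylene end and the varied group on C8. The peracid carries a fluorine-bearing benzene ring on C10. C10 has a double bond to O5 and a single bond to O4; O4 is bonded to O7, and O7 to H7. On the right-hand side of each reaction stand an epoxide and a carboxylic acid. The epoxide is a three-membered ring of two carbons and one oxygen. For both members, the right-hand side has three bonds that the left-hand side lacks: C2-O7, C8-O7 and H7-O5. Two bonds are gone: O7-H7 and O7-O4. C2-C8 drops to a single bond and is now a side of the ring. C10-O5 drops to a single bond and O4-C10 rises to a double bond, which leaves the acid with the former H7 on O5 and with O4 as its carbonyl oxygen. The varied group sits on C8 on each side: on an atom whose bonds change, a carbon of the double bond on the left and a carbon of the ring on the right. C2, the other such carbon, bears hydrogens and no group.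

Which member has the lower, that is the more negative, reaction energy is said only for differences above 1.0 kcal/mol; the four reaction energies are electronic energies, computed at B3LYP-D3(BJ)/def2-SVP; either member's reaction energy is a difference between the separate, relaxed molecules of the two sides: right-hand side less left-hand side; structures are not part of the comparison: reactants and products are the gas-phase ones in both media.

The reaction energies in the gas phase are -49.0 kcal/mol (the carbamoyl member) and -47.4 kcal/mol (the trifluoromethyl member); the carbamoyl member's reaction energy is the lower of the two, by 1.6 kcal/mol.

In a conductor-like polarizable continuum model of toluene, -49.6 kcal/mol is computed as the reaction energy of the carbamoyl member, -48.8 kcal/mol as that of the trifluoromethyl member: a difference of 0.8 kcal/mol, too close to call.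

The difference, the trifluoromethyl member's reaction energy less the carbamoyl member's, is what a formal exchange would cost or give: the trifluoromethyl member's reaction forwards together with the carbamoyl member's backwards.

The step from the gas phase to the conductor-like model of toluene changes the reaction energy of the carbamoyl member by -0.6 kcal/mol and that of the trifluoromethyl member by -1.4 kcal/mol: the difference goes from +1.6 kcal/mol to +0.8 kcal/mol, a change of 0.8 kcal/mol.

Within the class (570 counted pairs from 412 reactions), a pair's difference changes by a median of 0.2 kcal/mol, against 1.5 kcal/mol for a reaction energy alone, both as sizes; in eight pairs out of ten the change is 0.5 kcal/mol or less; of 314 pairs with a lower member in the gas phase, that member is still the lower in the conductor-like model of toluene in 302, the other one in none, and the call is too close in 12; that count includes this pair.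

Looking ahead to the next pair of this class, the difference in the conductor-like model of toluene can be put equal to the one in the gas phase, a rule that is off by 0.5 kcal/mol or less eight times out of ten; the ranking is kept in 302 of 314 ranked pairs; single reaction energies are shifted at least twice as much, 1.5 kcal/mol against 0.2 kcal/mol in the median; the 0.5 kcal/mol reflects how the differences scatter, not how accurate the continuum model is.

In this pair the difference changes by 0.8 kcal/mol, outside the rule's 0.5 kcal/mol; the carbamoyl member lies lower in the gas phase, while in the conductor-like model of toluene no lower member can be named.

How often such an estimate holds was counted on some computed cases of the class; for further cases it may hold less often.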